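`C/[CH:2]=[CH:6]\[CH2:4][O:1]/[CH:5]=[CH:9]/c1ccccn1`

I start with the bonds. C9-C2 forms. O1-C4 breaks. Those are the two sigma changes, and I fix them before anything else.

Now the starting material, `C/[CH:2]=[CH:6]\[CH2:4][O:1]/[CH:5]=[CH:9]/c1ccccn1`. O1 links the methylene C4 to the vinyl carbon C5. C5 is doubly bonded to C9, and C9 carries the pyridyl ring. On the other side of O1, C4 is joined to C6, and C6 is doubly bonded to C2, which carries the methyl group. I count the chain: C9, C5, O1, C4, C6, C2. Six atoms, with C9 and C2 at the two ends.

What happens to the bonds in between? C5-O1 rises to a double bond, which gives the aldehyde. C4-C6 rises to a double bond, which gives the terminal vinyl group. C9-C5 drops to a single bond. C6-C2 drops to a single bond. I write the product as `[CH2:4]=[CH:6][C@@H:2](C)[C@@H:9]([CH:5]=[O:1])c1ccccn1`. C2 and C9 are now neighbouring stereocentres, one with the methyl group, one with the pyridyl ring.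

At the saddle point the reacting atoms form a ring of six atoms, and its shape is a boat. That much I take as settled.

Now I need energies, and I need a convention for them. For everything below, the level is B3LYP-D3(BJ)/def2-SVP in the gas phase and the energies are given in electronic energy, unless something else is named; a barrier is counted from the reactant at its lowest located minimum.

How high is the barrier at the level that found the geometries? In the calculation this step has a barrier in electronic energy above the reactant at its lowest located minimum at B3LYP-D3(BJ)/def2-SVP in the gas phase that comes to 30.2 kcal/mol. And where does the product lie? The same calculation yields a -10.2 kcal/mol reaction energy in electronic energy between the separate, relaxed molecules of the two sides at B3LYP-D3(BJ)/def2-SVP in the gas phase.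

What do the other levels say about the same step? I take them one after another, as single points.

Next is the level whose name differs only by the missing dispersion term. Here the step has a barrier in electronic energy above the reactant at its lowest located minimum at B3LYP/def2-SVP//B3LYP-D3(BJ)/def2-SVP in the gas phase that comes to 35.6 kcal/mol. As for the difference, going from B3LYP-D3(BJ)/def2-SVP to B3LYP/def2-SVP//B3LYP-D3(BJ)/def2-SVP, in electronic energy in the gas phase, raises the barrier, counted from the reactant at its lowest located minimum, by 5.4 kcal/mol. For the product side I note a -6.0 kcal/mol reaction energy in electronic energy between the separate, relaxed molecules of the two sides at B3LYP/def2-SVP//B3LYP-D3(BJ)/def2-SVP in the gas phase.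

Then the remaining level. The computed result is a barrier in electronic energy above the reactant at its lowest located minimum at ωB97X-D/def2-TZVP//B3LYP-D3(BJ)/def2-SVP in the gas phase that comes to 36.9 kcal/mol. The product side comes with a -13.4 kcal/mol reaction energy in electronic energy between the separate, relaxed molecules of the two sides at ωB97X-D/def2-TZVP//B3LYP-D3(BJ)/def2-SVP in the gas phase. As for the barrier's shift, going from B3LYP-D3(BJ)/def2-SVP to ωB97X-D/def2-TZVP//B3LYP-D3(BJ)/def2-SVP, in electronic energy in the gas phase, raises the barrier, counted from the reactant at its lowest located minimum, by 6.7 kcal/mol.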